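`CCN(C[C@H]1C[c:9]2c(ccc[c:6]2[N:5]2[CH2:1][CH2:8][NH:3][CH2:2][CH2:4]2)CN1)[C@H]1CCCc2cccnc21`

On both sides of this step every bond stays in place, the aryl group stays on N5, and H3 stays on N3.

`CCN(C[C@H]1C[c:9]2c(ccc[c:6]2[N:5]2[CH2:1][CH2:8][NH:3][CH2:2][CH2:4]2)CN1)[C@H]1CCCc2cccnc21`

The moving part is the ring C8-C1-N5-C4-C2-N3, closed by the bond from N3 to C8, with the amine and pyridine arm far from it on the fused ring system. No bond forms or breaks: this is a piperazine ring leaving its chair. In the chair, H3 on N3 is axial. From the chair the ring goes over to a twist-boat.

Before any calculation, the forecaster took a saturated cyclohexane ring as the reference and reasoned that leaving the chair forces the ring through a half-chair-like top, with torsions around C8-C1 and C4-C2 eclipsing, and that the twist-boat keeps part of that strain. Nitrogen carries fewer eclipsing partners than a methylene, and both nitrogens can adjust their pyramidality, which suggested a slightly softer top than in the all-carbon ring. H3 is tiny, so the forecaster judged the start a good chair, near the best one, with the full chair-to-twist penalty still to pay. On N5, the aryl neighbour C9 belongs to the fused saturated ring, which pushes the aryl plane to twist away, weakens conjugation with C6 and leaves N5 fairly pyramidal. In the twist-boat that group rubs against C1 and C4, though partial flattening at N5 offsets some of this at the top. The distant amine and pyridine arm looked like a spectator, with no hydrogen bond from H3. On these grounds the forecaster committed to one figure for the barrier and one for the end.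

The medium is the gas phase, the energy electronic, the zero the starting minimum. The numbers come from OrbMol v2, a neural network potential that learned from ωB97M-V/def2-TZVPD calculations; only one starting conformer was followed. The calculation returns a barrier of 9.7 kcal/mol and 4.6 kcal/mol for the reverse step. The end lies 5.1 kcal/mol above the start. The guess for the barrier, 9.8 kcal/mol, lay 0.1 kcal/mol too high. The forecast of 5.8 kcal/mol for end minus start was 0.7 kcal/mol too high.

Now the geometry. The ring's puckering amplitude moves from 0.52 Å through 0.56 Å at the top to 0.75 Å. In the chair the total of the bond angles around N3 is about 330°, at the top 345°, in the twist-boat about 335°. At the top the twist about C6-N5 (zero when flat) comes to about 25°. The step stops short of the other chair, which was not computed.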